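`N#CC[C:4]#[N+:7][S-:5].C[CH:2]=[O:6]`

Which bonds among C4, C2, S5, O6 and N7 have to be made or broken in `N#CC[C:4]#[N+:7][S-:5].C[CH:2]=[O:6]>>C[C@H:2]1[C:4](CC#N)=[N:7][S:5][O:6]1`?

The step drawn here, read from left to right, is a 1,3-dipolar cycloaddition of a nitrile sulfide to a carbonyl group. This way round is one of two ways in which these two partners could add; calculation alone does not settle which way such partners take in an experiment.

What stands on the left? One partner is the nitrile sulfide: C4 is triply bonded to N7, N7 carries the positive formal charge and is joined to S5, and S5 carries the negative formal charge. C4 also bears a methylene group that ends in a cyano group. The other partner is acetaldehyde, in which C2 is doubly bonded to O6 and bears a methyl group and a hydrogen.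

What stands on the right? One uncharged molecule with a five-membered ring, running C2, C4, N7, S5, O6 and back to C2.

Which bonds are new, and which are gone? C4-C2 forms, and S5-O6 forms. The drawing shows no bond gone outright: C4-N7 drops to a double bond, and C2-O6 drops to a single bond.

Only the level of the energy changes: the geometries are those of B3LYP-D3(BJ)/def2-SVP; the energies are electronic, in the gas phase; by reaction energy is meant the difference between the separate, relaxed molecules of the two sides. From B3LYP-D3(BJ)/def2-SVP to ωB97M-V/def2-TZVP this step's reaction energy goes from -21.4 kcal/mol to -32.8 kcal/mol: a shift of -11.4 kcal/mol. Among the 63 steps counted for this class, the median shift is -8.3 kcal/mol, with eight of ten between -10.0 kcal/mol and -6.9 kcal/mol; this step is not among those counted; it lies under that span. As to a further step of the class, the class's rule gives its reaction energy at ωB97M-V/def2-TZVP as the one at B3LYP-D3(BJ)/def2-SVP less 8.3 kcal/mol, give or take 1.7 kcal/mol, that span's farthest reach from its median; the margin tells how well the one level can stand in for the other in this class, not how accurate either is. Worked on this step, -21.4 kcal/mol less 8.3 kcal/mol makes -29.7 kcal/mol; the value computed at ωB97M-V/def2-TZVP is -32.8 kcal/mol; the difference, 3.1 kcal/mol, is outside the margin.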